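What the forecaster could see in this case was the drawn reaction, `CCc1cc[n:3][c:9]([N:5]=[N+:6]=[N-:7])c1>>CCc1cc[n:3]2[c:9](c1)[n:5][n:6][n:7]2`, together with the bonds that change, the level and the medium; what it could not see was any number of the calculation. The step drawn here, read from left to right, is an azide-tetrazole ring closure. On the left, C9 of a six-membered ring carries the azide chain of N5, N6 and N7. C9 is bonded to the ring nitrogen N3, and the ethyl group stands on the ring carbon para to N3. On the right, N3 and N7 are joined by a new bond, N3-N7. The product carries a five-membered ring fused to the six-membered one, and that five-membered ring holds four nitrogen atoms.

The forecaster reasoned that N3 would act as the nucleophilic end of the chain and N7 as the electrophilic end. It reasoned that the step would break no bond and make one sigma bond while reorganising the pi system. That reorganisation was expected to set the intrinsic part of the barrier. The azide would have to point toward N3, and the forecaster assumed that this conformer would cost energy. That cost should be folded into the barrier counted from the lowest reactant minimum. The ethyl group para to N3 should raise the electron density on N3, and that should make N3 a better nucleophile and lower the barrier. The forecaster concluded that these three contributions would combine into its barrier. The forecaster pictured a transition state with N3-N7 stretched beyond its final length and the azide already bent. It expected that point to be neither early nor late but central.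

The calculation can now speak to each of these items. The level is ωB97M-V/def2-TZVP//B3LYP-D3(BJ)/def2-SVP in the gas phase and the energies are given in electronic energy, unless something else is named; a barrier is counted from the reactant at its lowest located minimum. The climb to the transition state comes out as a barrier of 19.9 kcal/mol in electronic energy above the reactant at its lowest located minimum at ωB97M-V/def2-TZVP//B3LYP-D3(BJ)/def2-SVP in the gas phase. The blind forecast of 23.0 kcal/mol for the barrier in electronic energy above the reactant at its lowest located minimum at ωB97M-V/def2-TZVP//B3LYP-D3(BJ)/def2-SVP in the gas phase came out 3.1 kcal/mol too high. The step as a whole carries a reaction energy of -4.6 kcal/mol in electronic energy between the separate, relaxed molecules of the two sides at ωB97M-V/def2-TZVP//B3LYP-D3(BJ)/def2-SVP in the gas phase.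

The geometry comes next. The optimised transition state has N3-N7 at 1.99 Å at the transition state. For this distance, the forecast of 1.95 Å for N3-N7 came out 0.04 Å too short, which counts as a hit. The path ends with N3-N7 at 1.35 Å at the product end of the path.

Charges are IAO charges and bond orders are Wiberg bond orders in the IAO basis, at B3LYP-D3(BJ)/def2-SVP. Two atoms join in this step. The calculation places N3 with a charge of -0.32 e at the reactant end of the path and N3 with a charge of -0.19 e at the transition state. Its partner shows N7 with a charge of -0.14 e at the reactant end of the path and N7 with a charge of -0.07 e at the transition state. The three bonds that change carry an N3-N7 bond order of 0.44, a C9-N5 bond order of 1.18 and an N6-N7 bond order of 2.09. Along the path the bonds change in one stage. N3-N7 has covered 36% of the way to its product bond order at the transition state. As to where the saddle point lies on the path, the blind forecast that the transition state would be central does not hold: the transition state is early.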